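The forecaster had the two drawn structures, the list of bonds that change, and the name of the method and medium. It had no energy, no distance and no bond order from any calculation. The starting material is the open chain `C/[CH:9]=[CH:2]\[C:6](N)=[C:7](N)N`, and the product is the four-membered ring `C[C@@H:9]1[C:7](N)(N)[C:6](N)=[CH:2]1`.

What do the drawings alone say? C9 bears a methyl group and is double-bonded to C2. C2 is joined to C6, which bears one amino group. C6 is double-bonded to C7, which bears two amino groups. In the product C9 and C7 are joined, so a ring of four atoms closes: C9, C7, C6 and C2. C7-C9 forms. C7-C6 drops to a single bond, C6-C2 rises to a double bond, and C2-C9 drops to a single bond.

Where on the path would the transition state sit? The forecaster reasoned that trading a conjugated chain for a four-membered ring should cost energy. It reasoned that a closure of that kind should have a late transition state, one that would already look like the ring.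

How long would the new bond be at that point? The forecaster expected the two chain ends to stand fairly close already.

How high would the barrier be? The forecaster thought that the lone pairs of the amino groups on C7 would push electron density toward C9. It reasoned that this polarization should bring the barrier below that of a plain hydrocarbon chain. The forecaster held that the two amino groups, placed on one saturated ring carbon, would add some cost, and that the methyl group on C9 would add a further share. The forecaster concluded that the lowering effect should prevail.

Now the calculation, beginning with geometry. As for the course of the closure, the path runs in one stage. The saddle point found has a single imaginary frequency of 429i cm-1. The calculation gives a C7-C9 distance of 2.24 Å at the transition state, and in the finished ring it gives a C7-C9 distance of 1.59 Å at the product end of the path.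

How far have the bonds changed at the saddle point? A word on definitions: bond orders are Wiberg bond orders in the IAO basis and charges are IAO charges, at B3LYP-D3(BJ)/def2-SVP. The calculation gives a C7-C9 bond order of 0.43 at the transition state, and C7-C9 stands at 44% of its change in bond order. Around the rest of the ring it gives a C7-C6 bond order of 1.13, a C6-C2 bond order of 1.54 and a C2-C9 bond order of 1.30.

Does charge move between the chain ends? In the open chain the calculation finds C7 with a charge of 0.23 e at the reactant end of the path and C9 with a charge of -0.17 e. At the saddle point it finds C7 with a charge of 0.22 e at the transition state and C9 with a charge of -0.19 e.

What does the closure cost? On the convention for energies: what follows is electronic energy at ωB97M-V/def2-TZVP on geometries from B3LYP-D3(BJ)/def2-SVP in the gas phase wherever nothing else is named, with each barrier counted from the minimum at the reactant end of the path. The calculation gives a barrier of 45.4 kcal/mol in electronic energy above the minimum at the reactant end of the path at ωB97M-V/def2-TZVP//B3LYP-D3(BJ)/def2-SVP in the gas phase. For the ring against the open chain it gives a reaction energy of 8.3 kcal/mol in electronic energy between the minima at the two ends of the path at ωB97M-V/def2-TZVP//B3LYP-D3(BJ)/def2-SVP in the gas phase.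

The guesses can now be taken one at a time. On the new bond: the blind forecast of 2.15 Å for C7-C9 at the transition state came out 0.09 Å too short, which counts as a hit. On the place of the saddle point along the path: the blind forecast that the transition state would be late does not hold: this is a central transition state. On the height of the climb: the blind forecast of 34.0 kcal/mol for the barrier in electronic energy above the minimum at the reactant end of the path at ωB97M-V/def2-TZVP//B3LYP-D3(BJ)/def2-SVP in the gas phase came out 11.4 kcal/mol too low.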